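`CO[C:7]1=[CH:9]C[CH:3]=[CH:5]1.O=C[C:1](Br)=[CH2:2]`

Student: If a paper quotes a barrier for this cycloaddition, how far does that number depend on the level named beside it?

Tutor: Start with the bonds, and leave the energies aside for a moment. Two new carbon-carbon bonds are needed: C9-C1 forms and C3-C2 forms. No bond breaks outright. The diene is `CO[C:7]1=[CH:9]C[CH:3]=[CH:5]1`, a five-membered carbocycle that carries a methoxy group on C7. Its partner is `O=C[C:1](Br)=[CH2:2]`, where C1 bears both the bromine and the aldehyde group and C2 is the methylene end. Follow the double bonds next. C9-C7 drops to a single bond, C5-C3 drops to a single bond, and C1-C2 drops to a single bond. Between them, C7-C5 rises to a double bond. The result is the bicyclic product `CO[C:7]1=[CH:5][C@@H:3]2C[C@H:9]1[C@:1](Br)(C=O)[CH2:2]2`. At the saddle point the reacting atoms C1, C2, C3, C5, C7 and C9 form a ring of six atoms; its shape is endo, with the aldehyde carbonyl group s-cis to the C1-C2 double bond.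

Now the energies need a convention. Here the level is B3LYP-D3(BJ)/def2-SVP in the gas phase and the energies are given in electronic energy, unless something else is named; a barrier is counted from the separated molecules. The saddle point and the minima on both sides were optimised at that level, and every other level is a single point on those structures.

What does going from the geometry's own level to each other level do to the barrier? Which way does each shift go, and by how much? Take the levels by name, beginning with the same functional in other basis sets. Set against B3LYP-D3(BJ)/def2-SVP, B3LYP-D3(BJ)/6-31G(d)//B3LYP-D3(BJ)/def2-SVP moves the barrier, counted from the separated molecules, by 0.3 kcal/mol, which counts as about the same, both in electronic energy in the gas phase. With the triple-zeta basis, set against B3LYP-D3(BJ)/def2-SVP, B3LYP-D3(BJ)/def2-TZVP//B3LYP-D3(BJ)/def2-SVP raises the barrier, counted from the separated molecules, by 5.1 kcal/mol, both in electronic energy in the gas phase. The next name in the row keeps that basis: set against B3LYP-D3(BJ)/def2-SVP, PBE0-D3(BJ)/def2-TZVP//B3LYP-D3(BJ)/def2-SVP raises the barrier, counted from the separated molecules, by 2.4 kcal/mol, both in electronic energy in the gas phase. For the next level, set against B3LYP-D3(BJ)/def2-SVP, ωB97M-V/def2-TZVP//B3LYP-D3(BJ)/def2-SVP raises the barrier, counted from the separated molecules, by 8.1 kcal/mol, both in electronic energy in the gas phase. The final one returns to the basis set of the geometry: set against B3LYP-D3(BJ)/def2-SVP, ωB97X-D/def2-SVP//B3LYP-D3(BJ)/def2-SVP raises the barrier, counted from the separated molecules, by 4.8 kcal/mol, both in electronic energy in the gas phase.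

How high, then, is the barrier itself at each of these levels? In the same order, with the saddle point and the minima on both sides kept as optimised at B3LYP-D3(BJ)/def2-SVP, the barrier in electronic energy above the separated molecules in the gas phase comes to 2.9 kcal/mol at B3LYP-D3(BJ)/def2-SVP, 2.7 kcal/mol at B3LYP-D3(BJ)/6-31G(d), 8.0 kcal/mol at B3LYP-D3(BJ)/def2-TZVP, 5.4 kcal/mol at PBE0-D3(BJ)/def2-TZVP, 11.1 kcal/mol at ωB97M-V/def2-TZVP and 7.7 kcal/mol at ωB97X-D/def2-SVP.

And what of the energy of the whole step, from the two separate molecules to the bicyclic product? The geometry's own level yields a reaction energy of -31.8 kcal/mol in electronic energy between the separate, relaxed molecules of the two sides at B3LYP-D3(BJ)/def2-SVP in the gas phase. The second basis set leads to a reaction energy of -32.4 kcal/mol in electronic energy between the separate, relaxed molecules of the two sides at B3LYP-D3(BJ)/6-31G(d)//B3LYP-D3(BJ)/def2-SVP in the gas phase. The triple-zeta single point comes to a reaction energy of -24.0 kcal/mol in electronic energy between the separate, relaxed molecules of the two sides at B3LYP-D3(BJ)/def2-TZVP//B3LYP-D3(BJ)/def2-SVP in the gas phase. After it stands a reaction energy of -34.9 kcal/mol in electronic energy between the separate, relaxed molecules of the two sides at PBE0-D3(BJ)/def2-TZVP//B3LYP-D3(BJ)/def2-SVP in the gas phase. The fifth level has a reaction energy of -33.5 kcal/mol in electronic energy between the separate, relaxed molecules of the two sides at ωB97M-V/def2-TZVP//B3LYP-D3(BJ)/def2-SVP in the gas phase. The row closes with a reaction energy of -37.6 kcal/mol in electronic energy between the separate, relaxed molecules of the two sides at ωB97X-D/def2-SVP//B3LYP-D3(BJ)/def2-SVP in the gas phase.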